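`C[CH:7]=[N+:4]=[N-:9].COC(=O)[C:5]#[N:3]`

Which bonds between C7, C5, N3, N4 and N9 have to be made, and which broken, in `C[CH:7]=[N+:4]=[N-:9].COC(=O)[C:5]#[N:3]>>COC(=O)[C:5]1=[N:3][N:9]=[N:4][C@@H:7]1C`?

The step drawn here, read from left to right, is a 1,3-dipolar cycloaddition of a diazo compound to a nitrile.

What stands on the left? The diazo compound `C[CH:7]=[N+:4]=[N-:9]` is a chain of C7, N4 and N9, with a double bond from C7 to N4 and another from N4 to N9. It carries a formal positive charge on N4 and a formal negative charge on N9. The nitrile `COC(=O)[C:5]#[N:3]` has a triple bond between C5 and N3, and C5 is attached to the carbonyl carbon of a methyl ester.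

What stands on the right? The product `COC(=O)[C:5]1=[N:3][N:9]=[N:4][C@@H:7]1C` is a five-membered ring of two carbons and three nitrogens, and it bears no formal charges.

Which bonds are new? C7-C5 forms and N9-N3 forms, and these two close the ring.

Which are gone? No link between labelled atoms is lost outright. C7-N4 drops to a single bond. C5-N3, triple in the nitrile, is a double bond in the product. The ring's other double bond joins N4 and N9.

What sits at the reacting atoms? C7 bears a methyl group and one hydrogen. In the product it has four different neighbours, and the drawing gives it a defined configuration. C5 bears the ester group. N3 and N9 bear no substituent.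

Both levels are run on one set of geometries, from B3LYP-D3(BJ)/def2-SVP; electronic energies in the gas phase are used throughout; each reaction energy is taken between the separate, relaxed molecules of the two sides.

This step's reaction energy is -19.5 kcal/mol at M06-2X/def2-TZVP and -23.5 kcal/mol at ωB97M-V/def2-TZVP; that is a shift of -4.0 kcal/mol.

In this class, with 63 steps counted, the shift has its median at -4.5 kcal/mol; -5.3 kcal/mol to -3.9 kcal/mol holds eight of ten; this step, one of those counted, lies inside that span.

Given a further step of the class, take 4.5 kcal/mol off the value at M06-2X/def2-TZVP, and the result estimates that step's reaction energy at ωB97M-V/def2-TZVP, with a margin of 0.8 kcal/mol (how far that span reaches from its median); it is the shift's spread that the margin measures: how near either level comes to the true value is another matter.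

On this step: -19.5 kcal/mol less 4.5 kcal/mol gives -24.0 kcal/mol; the value computed at ωB97M-V/def2-TZVP is -23.5 kcal/mol; the difference, 0.5 kcal/mol, is inside the margin.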